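Look first at what is drawn: `C[Si](C)(C)/[CH:8]=[CH:9]/[CH:3]=[CH2:2].N#C/[CH:4]=[CH:6]/Cl>>C[Si](C)(C)[C@H:8]1[CH:9]=[CH:3][CH2:2][C@H:6](Cl)[C@H:4]1C#N`. A trimethylsilyl group sits on C8, at one end of the diene, and C2 at the other end is a methylene end. On the other partner a cyano group sits on C4 and a chlorine on C6. C2-C6 forms and C8-C4 forms, so a six-membered ring closes; C3-C9 rises to a double bond, while C2-C3, C9-C8 and C6-C4 each drop to a single bond. As drawn, from left to right, this step is a Diels-Alder reaction. The saddle point between the two ends is the endo one, with the cyano group as the reference group.

Anyone who claims a barrier for this step owes two answers. In which kind of energy? Counted from where? And how far does the number move when either answer changes? The convention has to be fixed before any value is worth discussing. What follows is electronic energy at ωB97M-V/def2-TZVP on geometries from B3LYP-D3(BJ)/def2-SVP in the gas phase, with each barrier counted from the separated molecules, wherever nothing else is named.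

On that footing the calculation gives an 18.4 kcal/mol barrier at ωB97M-V/def2-TZVP//B3LYP-D3(BJ)/def2-SVP in the gas phase, in electronic energy, above the separated molecules. That figure leaves the vibrations out. What happens once zero-point energy enters? The count arrives at a 20.5 kcal/mol barrier at ωB97M-V/def2-TZVP//B3LYP-D3(BJ)/def2-SVP in the gas phase, in electronic energy with zero-point energy, above the separated molecules. Is enthalpy any different? Here the saddle point carries a 19.5 kcal/mol barrier at ωB97M-V/def2-TZVP//B3LYP-D3(BJ)/def2-SVP in the gas phase, in enthalpy, above the separated molecules. Free energy is the next thing to ask for, and with every mode harmonic it brings a 34.6 kcal/mol barrier at ωB97M-V/def2-TZVP//B3LYP-D3(BJ)/def2-SVP in the gas phase, in free energy (harmonic, 1 atm), above the separated molecules.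

But are soft vibrations fairly treated as harmonic? The treatment of low modes after Grimme gives each vibration an entropy between that of a harmonic oscillator and that of a free rotor, the closer to the rotor the softer the vibration, while zero-point energy and enthalpy stay harmonic. That treatment yields a 35.1 kcal/mol barrier at ωB97M-V/def2-TZVP//B3LYP-D3(BJ)/def2-SVP in the gas phase, in free energy (low modes after Grimme, 1 atm), above the separated molecules.

The standard state remains to be checked. The molar standard state gives a 32.7 kcal/mol barrier at ωB97M-V/def2-TZVP//B3LYP-D3(BJ)/def2-SVP in the gas phase, in free energy (harmonic, 1 M), above the separated molecules. With the low modes treated after Grimme, it gives a 33.2 kcal/mol barrier at ωB97M-V/def2-TZVP//B3LYP-D3(BJ)/def2-SVP in the gas phase, in free energy (low modes after Grimme, 1 M), above the separated molecules.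

All of these start from the separated molecules. Is that the right zero? A second zero brings a 21.4 kcal/mol barrier at ωB97M-V/def2-TZVP//B3LYP-D3(BJ)/def2-SVP in the gas phase, in electronic energy, above the complex of the two partners. The same saddle point, in free energy, stands at a 24.6 kcal/mol barrier at ωB97M-V/def2-TZVP//B3LYP-D3(BJ)/def2-SVP in the gas phase, in free energy (low modes after Grimme, 1 M), above the complex of the two partners.

How far apart do the two zeros lie? Counted from the complex of the two partners the barrier in electronic energy at B3LYP-D3(BJ)/def2-SVP in the gas phase is 5.4 kcal/mol higher than counted from the separated molecules. Keep basis-set superposition in mind: with a double-zeta basis, partners that sit close use each other's basis functions, so the complex and the saddle point both come out a few kcal/mol too low relative to the separated molecules.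

What remains is where the step leads. The step has a reaction energy of -39.0 kcal/mol at ωB97M-V/def2-TZVP//B3LYP-D3(BJ)/def2-SVP in the gas phase, in electronic energy, between the minima at the two ends of the path. The step also has a reaction energy of -34.4 kcal/mol at B3LYP-D3(BJ)/def2-SVP in the gas phase, in electronic energy, between the minima at the two ends of the path.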